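Which bonds have to be made and broken in `CC(=O)OC[C:5](C)(C)[c:8]1[n:1][o:9][c:7](=O)[o:6]1>>CC(=O)OC[C:5](C)(C)[N:1]=[C:8]=[O:6].O=[C:7]=[O:9]`?

As drawn, from left to right, this step is a loss of carbon dioxide from a dioxazolone to an isocyanate (the Lossen type).

One bond is new, C5-N1, and three are gone: C5-C8, N1-O9 and C7-O6. Start on the left with the reactant, `CC(=O)OC[C:5](C)(C)[c:8]1[n:1][o:9][c:7](=O)[o:6]1`. Its five-membered ring runs C8, N1, O9, C7, O6 and back to C8, and C7 carries a further oxygen outside the ring as a carbonyl group. C8 is bonded to C5 outside the ring. C5 bears two methyl groups and a methylene group, and that methylene group carries the oxygen of an acetate ester. Breaking N1-O9 and C7-O6 opens the ring in two places and splits it into two fragments: one holds N1, C8 and O6, the other O9, C7 and the carbonyl oxygen. C5 passes from C8 to N1, which now stands between C5 and C8. One product, `CC(=O)OC[C:5](C)(C)[N:1]=[C:8]=[O:6]`, is the isocyanate: N1 is bonded to C5 and doubly to C8, and C8-O6 rises to a double bond. The other product, `O=[C:7]=[O:9]`, is carbon dioxide, in which O9-C7 rises to a double bond beside the double bond from C7 to its other oxygen.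

The energies are electronic, in the gas phase; each reaction energy is taken between the separate, relaxed molecules of the two sides; both levels are run on one set of geometries, from B3LYP-D3(BJ)/def2-SVP. For this step the calculation gives a reaction energy of -46.1 kcal/mol at B3LYP/def2-SVP and of -41.3 kcal/mol at B3LYP-D3(BJ)/def2-SVP; that is a shift of +4.8 kcal/mol. Within the class, over 256 counted steps, the same change of level shifts the reaction energy by +3.5 kcal/mol in the median, by +3.2 kcal/mol to +4.2 kcal/mol in eight of ten; this step, one of those counted, lies over that span. For a further step of this class, its reaction energy at B3LYP/def2-SVP plus 3.5 kcal/mol stands for the one at B3LYP-D3(BJ)/def2-SVP, with a margin of 0.7 kcal/mol, that span's farthest reach from its median; such a margin covers the move from one level to the other and says nothing of the error left at the second. This step by the rule: -46.1 kcal/mol plus 3.5 kcal/mol comes to -42.6 kcal/mol, where B3LYP-D3(BJ)/def2-SVP gives -41.3 kcal/mol, a gap of 1.3 kcal/mol, outside the margin.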